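`CCO[C:4]1=[CH:3][CH:2]=[CH:9][C:6](C)(C)[S:5]1>>CCO[C:4](/[CH:3]=[CH:2]\[CH:9]=[C:6](C)C)=[S:5]`

`C[C:6]1(C)[CH:9]=[CH:2][CH:3]=[C:4](Cl)[S:5]1>>C[C:6](C)=[CH:9]/[CH:2]=[CH:3]\[C:4](Cl)=[S:5]`

Each of the two reactions drawn here, read from left to right, is a six-electron ring opening of a 2H-thiopyran, in which the bond from sulfur to the saturated ring carbon breaks, to an open-chain thiocarbonyl compound with a cis middle double bond.

The ethoxy member and the chloro member share one skeleton: a six-membered ring of sulfur S5 and the five carbon atoms C4, C3, C2, C9 and C6. C6 is the saturated ring carbon; it carries two methyl groups and is joined to S5 and C9. The ring is drawn with two carbon-carbon double bonds, C3-C4 and C9-C2, linked by the single bond C2-C3. In each reaction one bond breaks, S5-C6, and no new bond forms. Along the remaining chain, S5-C4, C2-C3 and C6-C9 each rise to a double bond, while C3-C4 and C9-C2 each drop to a single bond. The one group that is changed stands on C4: an ethoxy group, attached through its oxygen, in the ethoxy member, and a chlorine atom in the chloro member. C4 is bonded to S5, so the group sits one atom away from the breaking bond, on a carbon whose two ring bonds both change order. Each product is an open chain with the group and a carbon-sulfur double bond on C4 at one end, a cis double bond between C3 and C2 in the middle, and C6 with its two methyl groups at the other end.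

The numbers compared are electronic energies in the gas phase; for either member a barrier is the height above the reactant at its lowest located minimum; the energies at both levels rest on the geometries optimised at B3LYP-D3(BJ)/def2-SVP; which barrier is the lower is said only for gaps over 1.0 kcal/mol.

The barriers at M06-2X/def2-TZVP are 24.4 kcal/mol for the ethoxy member and 28.5 kcal/mol for the chloro member; the ethoxy member's is the lower by 4.1 kcal/mol.

At ωB97M-V/def2-TZVP the barrier is 25.4 kcal/mol for the ethoxy member and 29.8 kcal/mol for the chloro member: the ethoxy member has the lower barrier, by 4.4 kcal/mol.

Set against M06-2X/def2-TZVP, ωB97M-V/def2-TZVP moves the ethoxy member's barrier by +1.0 kcal/mol and the chloro member's by +1.3 kcal/mol: the gap (the chloro member's barrier less the ethoxy member's) goes from +4.1 kcal/mol to +4.4 kcal/mol and so moves by 0.3 kcal/mol.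

Across 263 counted pairs of 242 reactions in this class, the median size of a barrier's move is 1.2 kcal/mol, that of a gap's move 0.2 kcal/mol; 0.4 kcal/mol or less is the move of eight gaps in ten; counted over the 154 pairs whose gap is called at M06-2X/def2-TZVP: the same order at ωB97M-V/def2-TZVP in 148, the other order in none, too close to call in 6; this pair is one of those counted.

When a further pair of the class is taken up, the gap at M06-2X/def2-TZVP stands for the gap at ωB97M-V/def2-TZVP, give or take 0.4 kcal/mol in eight cases of ten; a single barrier is another matter: its median move, 1.2 kcal/mol, is at least twice the gap's, 0.2 kcal/mol; the 0.4 kcal/mol comes from the spread of the gaps' moves and says nothing of the error of either level.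

This pair's own move of the gap, 0.3 kcal/mol, lies within the 0.4 kcal/mol that covers eight cases of ten; the ethoxy member has the lower barrier at M06-2X/def2-TZVP and at ωB97M-V/def2-TZVP alike: the order holds.

How often such an estimate holds was counted on some computed cases of the class; for further cases it may hold less often.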